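Start with what the forecaster could see: the drawn structures of the two molecules, the bonds that change, and the question of how the step runs. It saw no number from the calculation, neither an energy nor a distance. Here is the drawing it worked from: `COC(=O)[c:2]1oc(=O)[cH:4][cH:1][cH:8]1.CC(=O)[C:9]#[CH:3]>>COC(=O)[C@@:2]12OC(=O)[C@@H:4]([CH:1]=[CH:8]1)[C:9](C(C)=O)=[CH:3]2`. As drawn, from left to right, this step is a Diels-Alder reaction of a 2-pyrone with an alkyne. Partner A is `COC(=O)[c:2]1[cH:8][cH:1][cH:4]c(=O)o1`, which bears C1, C2, C4 and C8, and partner B is `[CH:3]#[C:9]C(C)=O`, which bears C3 and C9.

Read the drawing atom by atom. In partner A the ester group stands on C2, right beside the ring oxygen, and C4 stands beside the ring carbonyl. In partner B the acetyl group stands on C9, and C3 is the terminal carbon. Two new bonds form, C4-C9 and C2-C3. The triple bond C9-C3 becomes a double bond in the product, and C1-C8 gains double-bond character.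

The pyrone should have to give up its ring stabilization, and the straight alkyne should have to bend. The forecaster reasoned that both changes would cost energy. The barrier should therefore stand above that of an ordinary diene and alkene. The forecaster mistakenly thought that the ring oxygen should push density onto C2, though its lone pair enriches C8 and C4 instead. The acetyl group should make C3 the electrophilic end. The forecaster expected C2-C3 to be the shorter of the forming bonds. C4-C9 should stay long because both of its carbons looked electron-poor to the forecaster, probably wrongly for C4, which is usually the more electron-rich end of a pyrone's diene. The forecaster expected neither bond to be very short because both partners bore withdrawing groups. The forecaster pictured the transition state as midway between reactants and product.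

Now to the calculation. Unless something else is named, an energy here is an electronic energy at B3LYP-D3(BJ)/def2-SVP in the gas phase, and a barrier is counted from the complex of the two partners. Getting over the saddle point costs a barrier of 22.8 kcal/mol in electronic energy above the complex of the two partners at B3LYP-D3(BJ)/def2-SVP in the gas phase. The blind forecast of 27.0 kcal/mol for the barrier in electronic energy above the complex of the two partners at B3LYP-D3(BJ)/def2-SVP in the gas phase was 4.2 kcal/mol too high.

Where does that energy go? The electronic distortion energy of partner A at B3LYP-D3(BJ)/def2-SVP in the gas phase, 20.9 kcal/mol, is larger than that of partner B, 12.4 kcal/mol. Against those two costs stands an electronic interaction energy of -18.8 kcal/mol between the two distorted partners at the transition state at B3LYP-D3(BJ)/def2-SVP in the gas phase. Across the whole step the calculation has a reaction energy in electronic energy between the minima at the two ends of the path at B3LYP-D3(BJ)/def2-SVP in the gas phase that comes to -29.2 kcal/mol.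

Next, the geometry of the saddle point, where the optimised structure has a C4-C9 distance of 2.30 Å at the transition state. The forecast of 2.52 Å for C4-C9 was 0.22 Å too long. The second new bond stands at a C2-C3 distance of 2.11 Å. The forecast of 2.15 Å for C2-C3 was 0.04 Å too long, which counts as a hit. For scale, the finished bonds at the other end come to a C4-C9 distance of 1.53 Å at the product end of the path and a C2-C3 distance of 1.52 Å.

Distances tell only part of how the electrons have moved, so bond orders come next. By bond order is meant the Wiberg bond order in the IAO basis, by charge the IAO charge. The saddle point has a C4-C9 bond order of 0.29 at the transition state and a C2-C3 bond order of 0.39. Around the ring of partner A the computed structure carries a C4-C1 bond order of 1.40, a C8-C2 bond order of 1.30 and a C1-C8 bond order of 1.47. The triple bond of partner B shows a C9-C3 bond order of 2.39.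

How far has each new bond come? C4-C9 has made 30% of its change in bond order, and C2-C3 has made 39% of its change in bond order. The two forming bonds have made 35% of their change in bond order on average. Along the path the bonds change in one stage. The blind forecast that the transition state would be central does not hold: the saddle point is early.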